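Two bonds have to be made in `CO[c:1]1[cH:6][cH:4][cH:2]c(=O)[o:9]1.CO[C:8]#[CH:10]>>CO[C@@:1]12[CH:6]=[CH:4][C@@H:2](C(=O)[O:9]1)[C:8](OC)=[CH:10]2`: C2-C8 and C1-C10. No bond is drawn as breaking. The step drawn here, read from left to right, is a Diels-Alder reaction of a 2-pyrone with an alkyne.

The ring of `CO[c:1]1[cH:6][cH:4][cH:2]c(=O)[o:9]1` has six atoms: C1, C6, C4, C2, the carbonyl carbon and O9. C1 carries a methoxy group and is bonded to O9 and C6. C2 is bonded to C4 and to the carbonyl carbon, and it carries a hydrogen. In `[CH:10]#[C:8]OC` the methoxy group stands on C8, and C10 carries a hydrogen.

In `CO[C:8]1=[CH:10][C@:1]2(OC)[CH:6]=[CH:4][C@H:2]1C(=O)[O:9]2` C2 is bonded to C8, and C1 to C10. These two links close a ring of six carbons: C1, C6, C4, C2, C8 and C10. A second bridge joins C1 and C2 through O9 and the carbonyl carbon. C1 now has four single bonds: to its methoxy oxygen, O9, C6 and C10. C2 has C4, the carbonyl carbon, C8 and a hydrogen. C8 keeps its methoxy group, and C10 keeps its hydrogen. C4-C6 is drawn as a double bond there, and C8-C10, a triple bond in the alkyne, is drawn as a double bond too. C2-C4, C6-C1 and C1-O9 are drawn as single bonds.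

Energies are given in electronic energy at B3LYP-D3(BJ)/def2-SVP in the gas phase, unless something else is named, and a barrier is counted from the complex of the two partners. The bond orders are of Wiberg's kind, in the IAO basis and the charges are IAO charges.

The atoms to look at on the climb are C2 and C8, and C1 and C10. 25% into the stretch of the path in which the bonds change, the electronic energy at B3LYP-D3(BJ)/def2-SVP in the gas phase stands at 25.3 kcal/mol above the complex of the two partners; C2-C8 is 2.34 Å long (bond order 0.17), C1-C10 is 2.36 Å long (0.17).

Where does the transition state lie? The transition state comes at 37% of the stretch of the path in which the bonds change.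

How high is that saddle point? The calculation gives a barrier of 27.5 kcal/mol in electronic energy above the complex of the two partners at B3LYP-D3(BJ)/def2-SVP in the gas phase, beside a barrier of 28.5 kcal/mol in electronic energy above the complex of the two partners at ωB97M-V/def2-TZVP//B3LYP-D3(BJ)/def2-SVP in the gas phase.

How far have the two forming bonds come at the transition state? The two forming bonds have made 31% of their change in bond order at the transition state, on average: by that measure (under 40% early, over 60% late) it is early; where it lies on the way, in per cent of the stretch, is another measure. The path runs in one stage.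

Beyond the transition state, the bonds to read are again C2-C8 and C1-C10. 98% into the stretch of the path in which the bonds change, the electronic energy at B3LYP-D3(BJ)/def2-SVP in the gas phase stands at 19.8 kcal/mol below the complex of the two partners; C2-C8 is 1.58 Å long (bond order 0.92), C1-C10 is 1.64 Å long (0.92).

At 98% of that stretch the path is not yet at its end: the energy there lies 13.3 kcal/mol above the minimum at the product end of the path. The step has a -33.1 kcal/mol reaction energy in electronic energy between the minima at the two ends of the path at B3LYP-D3(BJ)/def2-SVP in the gas phase.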